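Start with what stays put. On both sides of this step you have the same purine, the same five-membered ring with its ring oxygen, its hydroxyl group and its hydroxymethyl arm, and the same ethyl group on the carbonyl carbon; no bond forms or breaks, and the two forms are drawn alike. Here is the molecule: `[CH3:4][CH2:2][C:7](=[O:5])[NH:3][c:1]1ncnc2c1ncn2[C@H]1[C@H](O)C[C@H](O1)CO` Look at N3, which carries H3 and joins both C1 of the purine and the carbonyl carbon C7. C7 carries O5 and the methylene carbon C2, and C2 carries the methyl carbon C4. The moving part is C7-N3. The step is a rotation around the carbon-nitrogen bond in an N-aryl amide. What changes between the two forms? The side of O5 is held by H3 in the first minimum and by C1 in the second minimum. A forecast comes first, then the calculation. OrbMol v2 (a neural network potential) yielded both energies and geometries.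

The forecaster saw the drawing, the type of step and a note on the start, and no number. It read H3 on the side of O5, with C1 and the ethyl group sharing a side, and took this for the less favoured amide form, which placed the start above the end and shortened the climb. It reasoned that the electron-poor purine competed with the carbonyl for the lone pair on N3, weakening the partial double bond before any rotation began. At the saddle, it argued, N3 lost its conjugation with C7-O5 but kept it with the ring, which tightened C1-N3 and stabilised the turned structure. Both effects, it judged, put the barrier below that of a simple alkyl amide, and relief of the contact between the ethyl group and the ring helped a little further. For the axis it pictured a stretch toward a single bond, held back by the ring keeping N3 fairly flat.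

Now hold that forecast beside the calculation. Counting starts at the starting form, in gas-phase electronic energy, if nothing else is said. The calculation shows a climb of 6.8 kcal/mol in electronic energy to the saddle point, alongside a free energy barrier of 6.2 kcal/mol at 298 K and one atmosphere (low modes after Grimme). The barrier rests on a single initial conformer. How did the forecast fare on the barrier? On the barrier in electronic energy the forecaster gave 12.5 kcal/mol, which is 5.7 kcal/mol too high. What about the two ends of the step? The end minus the start comes to 0.5 kcal/mol in electronic energy, and the two count as level; in free energy at 298 K, the end minus the start is -0.1 kcal/mol.

Now look at the axis itself. C7-N3 stands at 1.46 Å at the saddle point, against 1.40 Å in the first minimum and 1.40 Å in the second minimum. And the forecaster's figure for it? The guess for the axis at the transition state, 1.44 Å, ended up 0.02 Å too short.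

What do the atoms around the axis do on the way? In the first minimum the torsion angle O5-C7-N3-H3 is about 20°, at the transition state 78°, in the second minimum about 155°. In the first minimum the torsion angle O5-C7-N3-C1 is about -165°, at the transition state -62°, in the second minimum about 0°. At the saddle point H3 and C1 straddle the carbonyl plane and lean toward O5. And the nitrogen itself? At the transition state the sum of the three bond angles at N3 comes to about 350°; it is 360° in the first minimum and 355° in the second minimum. Does the motion stay on this bond alone? A turn about C2-C7 comes with the motion, and the torsion C4-C2-C7-O5 runs from about 55° in the first minimum to 0° at the saddle and to about -15° in the second minimum. The group joined through N3-C1 turns as well. What of the bonds at the carbonyl carbon? In the first minimum C7-C2 is 1.51 Å, at the saddle point 1.50 Å, in the second minimum 1.51 Å; C7-O5 is 1.21 Å in the first minimum, 1.20 Å in the transition structure and 1.20 Å in the second minimum. Whose numbers are these, in the end? OrbMol v2 imitates ωB97M-V in def2-TZVPD. Is there another road for the turn? Only one of the two paths over the top was followed.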